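Student: How high is the barrier for moving the carboxylic acid group from nitrogen to carbon in `C/C=C(\C)CNC(=O)O`, and what does the saddle point look like?

Tutor: Let us begin with somebody who saw only the drawings. The forecaster thought on seeing the structures that this step should be costly. The forecaster reasoned that the bond to be given up is an amide-type bond held by conjugation with the carbonyl group. It reasoned that the alkene would have to give up its pi bond, and that the product should carry the burden of a three-membered ring. The forecaster pictured an awkward arrangement in which the migrating carbon would bridge over the alkene. The forecaster concluded that the barrier should be that of a large pericyclic-like rearrangement. For the geometry, the forecaster expected the new carbon-carbon contact to be still long. The new carbon-nitrogen contact was expected to be somewhat shorter, since the forecaster thought that nitrogen would close a small ring on a neighbouring carbon at little geometric cost. The forecaster judged that bond breaking and bond making would balance, so the transition state should be central.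

Now the structures themselves, with labels: `C/[CH:1]=[C:3](\C)C[NH:6][C:4](=O)O>>C[CH:1]([C:4](=O)O)[C:3]1(C)C[NH:6]1`. In the reactant N6 carries the carboxylic acid carbon C4 and is joined through a methylene group to the alkene carbon C3. In the product `C[CH:1]([C:4](=O)O)[C:3]1(C)C[NH:6]1` the acid group stands on C1, and N6, the methylene carbon and C3 make up an aziridine ring. Between the two pictures C4-C1 forms, N6-C3 forms and N6-C4 breaks, while C3-C1 drops to a single bond. The four reacting atoms make a ring of four at the saddle point.

For the geometry of that ring the calculation gives C4-C1 at 1.78 Å and N6-C3 at 1.86 Å and N6-C4 at 1.55 Å at the transition state. The guess that the new carbon-nitrogen contact would be shorter than the new carbon-carbon contact does not hold. A word on terms: by bond order is meant the Wiberg bond order in the IAO basis, by charge the IAO charge, at B3LYP-D3(BJ)/def2-SVP on the data set's geometries. On that scale the calculation finds a bond order of 0.62 for C4-C1 at the transition state, and a bond order of 0.46 for N6-C3. The bond to be given up keeps a bond order of 0.79 for N6-C4, and the former double bond shows a bond order of 1.16 for C3-C1. On how far each new bond has come: C4-C1 stands at 65% of its change in bond order, and N6-C3 stands at 46% of its change in bond order. For the breaking bond, N6-C4 stands at 34% of its change in bond order. Over all of them, on average the three forming and breaking bonds stand at 49% of their change in bond order.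

Now the energies, and a convention comes with them: barriers are counted from the reactant as the data set optimised it on its own; unless something else is named they are given in electronic energy, in the gas phase, at B3LYP-D3/TZVP. The energies are the RGD1 data set's own, at B3LYP-D3/TZVP; the set assigned the saddle point to this reaction with a trained classifier and reports no path followed from it at a DFT level; bond orders and charges are ours, at B3LYP-D3(BJ)/def2-SVP on the data set's geometries. For the forward direction the calculation gives a barrier of 77.1 kcal/mol in electronic energy at B3LYP-D3/TZVP in the gas phase (above the reactant as the data set optimised it on its own). For the two sides it gives a reaction energy of 23.9 kcal/mol in electronic energy at B3LYP-D3/TZVP in the gas phase (between the molecules of the two sides, each as the data set optimised it on its own). For the way back it gives a reverse barrier of 53.2 kcal/mol in electronic energy at B3LYP-D3/TZVP in the gas phase (above the product as the data set optimised it on its own).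

That leaves the verdicts, item by item. On the height: the blind forecast of 55.0 kcal/mol for the barrier in electronic energy at B3LYP-D3/TZVP in the gas phase (above the reactant as the data set optimised it on its own) came out 22.1 kcal/mol too low. On the carbon-carbon contact: the blind forecast of 2.10 Å for C4-C1 at the transition state came out 0.32 Å too long. On the carbon-nitrogen contact: the forecast of 2.00 Å for N6-C3 came out 0.14 Å too long, which counts as a hit. On the position of the saddle point: the blind forecast that the transition state would be central holds: the transition state is central.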